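I start with the groups. In `Clc1ccc([C:8]#[N+:7][S-:2])cc1` C8 carries a para-chlorophenyl ring, N7 stands between C8 and S2 with the formal positive charge, and S2 is the end atom with the formal negative charge. In `CS[C:1]#[CH:6]` C1 carries the methylthio group through its sulfur, and C6 carries one hydrogen. C1 and C6 are joined by a triple bond. The whole step as drawn is `Clc1ccc([C:8]#[N+:7][S-:2])cc1.CS[C:1]#[CH:6]>>CS[c:1]1[c:8](-c2ccc(Cl)cc2)[n:7][s:2][cH:6]1`. Two bonds form: C8-C1 and S2-C6. So the aryl-bearing carbon meets the carbon with the methylthio group, and the sulfur end meets the hydrogen-bearing carbon. The product `CSc1csnc1-c1ccc(Cl)cc1` holds a five-membered ring.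

The step drawn here, read from left to right, is a 1,3-dipolar cycloaddition of a nitrile sulfide to an alkyne.

The forecaster reasoned that a nitrile sulfide was a fragile dipole with a weak sulfur-nitrogen linkage. The forecaster expected such a dipole to react readily with an electron-rich alkyne. It reasoned that trading two pi bonds for two sigma bonds and an aromatic ring should give a strong driving force.

How high is the climb? Barriers are counted from the separated molecules; unless something else is named they are given in electronic energy, in the gas phase, at ωB97M-V/def2-TZVP//B3LYP-D3(BJ)/def2-SVP. The calculation gives a barrier of 9.0 kcal/mol in electronic energy above the separated molecules at ωB97M-V/def2-TZVP//B3LYP-D3(BJ)/def2-SVP in the gas phase. The blind forecast of 12.0 kcal/mol for the barrier in electronic energy above the separated molecules at ωB97M-V/def2-TZVP//B3LYP-D3(BJ)/def2-SVP in the gas phase came out 3.0 kcal/mol too high.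

Where else can I start the count? The second count gives me a barrier of 15.4 kcal/mol in electronic energy above the complex of the two partners at ωB97M-V/def2-TZVP//B3LYP-D3(BJ)/def2-SVP in the gas phase. Now I compare the two zeros at the level that produced the geometries. Counted from the complex of the two partners the barrier in electronic energy at B3LYP-D3(BJ)/def2-SVP in the gas phase is 7.7 kcal/mol higher than counted from the separated molecules. Keep basis-set superposition in mind: with a double-zeta basis, partners that sit close use each other's basis functions, so the complex and the saddle point both come out a few kcal/mol too low relative to the separated molecules.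

Next I keep the geometries and change the method. On the geometries optimised at B3LYP-D3(BJ)/def2-SVP, the saddle point's and those of the minima on both sides, the barrier in electronic energy above the separated molecules in the gas phase comes to 5.7 kcal/mol at B3LYP-D3(BJ)/def2-SVP, 10.1 kcal/mol at M06-2X/6-311+G(d,p), 4.9 kcal/mol at PBE0-D3(BJ)/def2-SVP, 12.1 kcal/mol at ωB97X-D/def2-TZVP and 9.0 kcal/mol at ωB97M-V/def2-TZVP. I take the shifts one at a time. In electronic energy in the gas phase, the change from B3LYP-D3(BJ)/def2-SVP to M06-2X/6-311+G(d,p)//B3LYP-D3(BJ)/def2-SVP raises the barrier, counted from the separated molecules, by 4.4 kcal/mol. In electronic energy in the gas phase, the change from B3LYP-D3(BJ)/def2-SVP to PBE0-D3(BJ)/def2-SVP//B3LYP-D3(BJ)/def2-SVP moves the barrier, counted from the separated molecules, by 0.8 kcal/mol, which counts as about the same. In electronic energy in the gas phase, the change from B3LYP-D3(BJ)/def2-SVP to ωB97X-D/def2-TZVP//B3LYP-D3(BJ)/def2-SVP raises the barrier, counted from the separated molecules, by 6.4 kcal/mol.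

Now the continuum media. Going from the gas phase to a conductor-like polarizable continuum model of toluene at B3LYP-D3(BJ)/def2-SVP, in electronic energy, raises the barrier, counted from the separated molecules, by 1.3 kcal/mol. Going from the gas phase to the SMD (solvation model based on density) continuum model of toluene at B3LYP-D3(BJ)/def2-SVP, in electronic energy, raises the barrier, counted from the separated molecules, by 2.1 kcal/mol. Going from the gas phase to a conductor-like polarizable continuum model of acetonitrile at B3LYP-D3(BJ)/def2-SVP, in electronic energy, raises the barrier, counted from the separated molecules, by 2.6 kcal/mol. Going from the gas phase to the SMD (solvation model based on density) continuum model of acetonitrile at B3LYP-D3(BJ)/def2-SVP, in electronic energy, raises the barrier, counted from the separated molecules, by 2.8 kcal/mol.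

Where does the step lead? The calculation shows a reaction energy of -85.8 kcal/mol in electronic energy between the separate, relaxed molecules of the two sides at ωB97M-V/def2-TZVP//B3LYP-D3(BJ)/def2-SVP in the gas phase. The blind forecast of -72.0 kcal/mol for the reaction energy in electronic energy between the separate, relaxed molecules of the two sides at ωB97M-V/def2-TZVP//B3LYP-D3(BJ)/def2-SVP in the gas phase came out 13.8 kcal/mol too high. The path has a reaction energy of -79.4 kcal/mol in electronic energy between the minima at the two ends of the path at ωB97M-V/def2-TZVP//B3LYP-D3(BJ)/def2-SVP in the gas phase. I also note a reaction energy of -71.7 kcal/mol in electronic energy between the minima at the two ends of the path at B3LYP-D3(BJ)/def2-SVP in the gas phase.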